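`COC/[N:7]=[CH:8]/[O:9][c:2]1ccccc1>>COC[N:7]([CH:8]=[O:9])[c:2]1ccccc1`

`Fc1ccccc1/[N:7]=[CH:8]/[O:9][c:2]1ccccc1>>Fc1ccccc1[N:7]([CH:8]=[O:9])[c:2]1ccccc1`

The two reactions drawn here belong to one class: read from left to right, each is a Chapman rearrangement.

The single change between the two structures is the group on N7. The methoxymethyl member carries there a methylene carbon that is bonded to N7 and to the oxygen of a methoxy group. The 2-fluorophenyl member carries a benzene ring bonded to N7 through one ring carbon, with a fluorine on the ring carbon adjacent to that position. Everything else in the two reactants is the same. N7 is doubly bonded to C8, C8 bears one hydrogen and is singly bonded to O9, and O9 is bonded to C2 of an unsubstituted phenyl ring. In both reactions C2-N7 forms and C2-O9 breaks, and the phenyl ring ends up on nitrogen with its six carbons intact. O9-C8 rises to a double bond, and C8-N7 drops to a single bond. The varied group sits directly on N7, an atom that gains a bond, and it stays attached to N7 from reactant to product. None of its own bonds is among those that form or break. Each product is a tertiary formamide in which C8 bears the hydrogen and the doubly bonded O9. Its nitrogen N7 holds the formyl carbon, the phenyl ring and the varied group: the methoxymethyl group in the methoxymethyl member, the 2-fluorophenyl group in the 2-fluorophenyl member.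

The zero of both barriers is the reactant at its lowest located minimum; two barriers that lie 1.0 kcal/mol or less apart count as too close to call; the geometries come from B3LYP-D3(BJ)/def2-SVP for both levels; the kind of energy and the medium stay the same throughout: electronic energy, in the gas phase. At B3LYP-D3(BJ)/def2-SVP the calculation gives 44.8 kcal/mol for the methoxymethyl member and 43.1 kcal/mol for the 2-fluorophenyl member; the 2-fluorophenyl member's is the lower by 1.7 kcal/mol. At B3LYP-D3(BJ)/def2-TZVP, the methoxymethyl member has a barrier of 42.7 kcal/mol and the 2-fluorophenyl member one of 42.1 kcal/mol; with 0.6 kcal/mol between the two, the barriers are too close to call. The methoxymethyl member's barrier moves by -2.1 kcal/mol from B3LYP-D3(BJ)/def2-SVP to B3LYP-D3(BJ)/def2-TZVP, the 2-fluorophenyl member's by -1.0 kcal/mol; with its sign, as the 2-fluorophenyl member's barrier less the methoxymethyl member's, the gap reads -1.7 kcal/mol and then -0.6 kcal/mol: a move of 1.1 kcal/mol. Across 178 counted pairs of 132 reactions in this class, barriers move by 0.6 kcal/mol in the median, gaps by 0.3 kcal/mol, each taken without its sign; in eight of ten pairs the gap moves by 0.7 kcal/mol at most; 99 of the pairs have a gap that is called at B3LYP-D3(BJ)/def2-SVP: at B3LYP-D3(BJ)/def2-TZVP the order is kept in 83 of these, turned round in none and too close to call in 16; this pair is among those counted. If a further pair of this class is in question, the gap at B3LYP-D3(BJ)/def2-SVP stands for the gap at B3LYP-D3(BJ)/def2-TZVP, give or take 0.7 kcal/mol in eight cases of ten; a single barrier is another matter: its median move, 0.6 kcal/mol, is at least twice the gap's, 0.3 kcal/mol; these numbers leave aside how near either level comes to the truth. This pair's own move of the gap, 1.1 kcal/mol, lies beyond the 0.7 kcal/mol that covers eight cases of ten; the 2-fluorophenyl member has the lower barrier at B3LYP-D3(BJ)/def2-SVP; at B3LYP-D3(BJ)/def2-TZVP the two are too close to call.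

How often such an estimate holds was counted on some computed cases of the class; for further cases it may hold less often.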